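Four bonds are at stake in `CC(C)[C@@:4]1(F)[CH:9]=[CH:2][C:5]1=O>>CC(C)/[C:4](F)=[CH:9]\[CH:2]=[C:5]=O`: C5-C4, C5-C2, C9-C4 and C2-C9. One of them is cut outright and no new connection is made: C5-C4 breaks, and the three others remain as connections whose orders change. Nothing enters or leaves, so reactant and product are isomers.

The reactant as drawn is a four-membered carbon ring with one double bond inside the ring and a carbonyl group on it. C4 is the saturated ring carbon and a stereocentre. It bears a fluorine and an isopropyl group, and it is bonded to the carbonyl carbon C5 on one side and to the alkene carbon C9 on the other. C2 is the other alkene carbon, bonded to C9 and to C5, and C9 and C2 each carry one hydrogen.

Cutting C5-C4 turns the ring into an open chain running C4, C9, C2, C5, with the oxygen at its end. The bonding along that chain has to be redrawn. C9-C4 rises to a double bond, C2-C9 drops to a single bond, and C5-C2 rises to a double bond. C5 keeps its double bond to oxygen, so it ends up with two double bonds, and the chain ends in a ketene unit. The fluorine and the isopropyl group stay on C4, which is now an alkene carbon, and the product as drawn has no stereocentre. Its geometry lies in the C9-C4 double bond instead: the isopropyl group stands on the same side of that bond as C2, and the fluorine stands on the opposite side.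

How high is the saddle point between these two structures?

Each number in a solvent rests on single points at the gas-phase geometries, in electronic energy at B3LYP-D3(BJ)/def2-SVP, and is set against the gas phase; the barrier is counted from the minimum at the reactant end of the path; up to 0.5 kcal/mol counts as about the same. The calculation finds a barrier of 25.0 kcal/mol in the gas phase. In the conductor-like model acetonitrile raises the barrier by 1.6 kcal/mol and toluene raises it by 0.9 kcal/mol. In SMD acetonitrile raises the barrier by 1.9 kcal/mol and toluene raises it by 1.1 kcal/mol. For each solvent the two continuum models, the conductor-like one and SMD, give barriers within 0.5 kcal/mol of each other. The charges are IAO charges. The labelled atoms are the ring carbons C4, C9, C2 and C5 of the reactant as drawn: C5-C4 breaks, C5-C2 and C9-C4 rise to double bonds, and C2-C9 drops to a single bond. Signs aside, the labelled atoms bear about as much charge at the transition state as at the reactant end of the path. In every 100 steps computed alike whose labelled atoms bear about as much charge, signs aside, at the transition state, acetonitrile in the conductor-like model lowers the barrier in 51, raises it in 16 and leaves it about the same in 33: this step belongs to the 16 with the higher barrier; in SMD acetonitrile raises this step's barrier.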